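The bonds to be made and broken in this step lie between the labelled atoms of `[H]/[N:4]=[C:7](\C)N.[H]/N=[CH:2]/[N:8](N)N>>[H]/N=[CH:2]/[C:7](C)(N)[NH:4][N:8](N)N`. The steps classed with this one are steps that start from two molecules, taken from a public data set and computed anew; they share one pattern of bonds with it: a carbon-carbon bond forms, a nitrogen-nitrogen bond forms, a carbon-nitrogen bond breaks and a carbon-nitrogen double bond becomes a single bond. Of a structure only the changing bonds, and which of them have an atom in common, decide on membership; 10 non-hydrogen atoms is the largest member's size. One molecule, `[H]/[N:4]=[C:7](\C)N`, has C7 bearing a methyl group and an amino group, with a double bond from C7 to N4, and N4 carries one hydrogen. The other molecule, `[H]/N=[CH:2]/[N:8](N)N`, has a single bond between C2 and N8; C2 also bears one hydrogen and a doubly bonded nitrogen that carries one hydrogen, and N8 bears two amino groups. The reacting atoms are the two ends of a double bond in one molecule and the two ends of a single bond in the other. C7-C2 forms between the two carbons, and N4-N8 forms between the two nitrogens. N8-C2 breaks, and C7-N4 drops to a single bond. The reacting atoms C7, C2, N8 and N4 make up a ring of four atoms at the saddle point. The product `[H]/N=[CH:2]/[C:7](C)(N)[NH:4][N:8](N)N` holds C7 as a carbon with four single bonds, to the methyl group, the amino group, C2 and N4; N4 now links C7 to N8, and C2 now bears C7 in place of N8. In this class two molecules meet at the saddle point; level, geometries and harmonic frequencies: B3LYP-D3(BJ)/def2-SVP, gas phase; both barriers count from the separated molecules. Zero-point energy is what a molecule's vibrations keep at absolute zero; a barrier takes in its change from starting point to saddle point. With zero-point energy the barrier of this step reads 76.2 kcal/mol, in electronic energy 76.1 kcal/mol: they differ by the correction, +0.1 kcal/mol. +0.7 kcal/mol is the median correction over 44 of the class's steps, and 0.0 kcal/mol to +1.3 kcal/mol holds four in five of them; the step told here lies inside that range. An estimate for a further step of the class: its electronic barrier and 0.7 kcal/mol on top, give or take 0.7 kcal/mol; at least four counted steps in five bear that out. 76.1 kcal/mol plus 0.7 kcal/mol makes 76.8 kcal/mol; computed: 76.2 kcal/mol; the gap, 0.6 kcal/mol, lies inside the margin.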